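What happens, bond by bond, in the step `O=[N+]([O-])/[CH:4]=[CH:7]/[CH:9]=[CH:8]\[CH:2]=[C:5]=O>>O=[N+]([O-])[C@H:4]1[C:5](=O)[CH:2]=[CH:8][CH:9]=[CH:7]1`, and how high is its barrier?

The nitro group sits on C4, which also carries one hydrogen and is joined to C7 by a double bond. The ketene group sits at the other end of the chain: C5 holds a double bond to oxygen and a double bond to C2. The chain runs C4, C7, C9, C8, C2, C5, six carbons in a row, with double bonds at C7-C4, C8-C9 and C5-C2 and single bonds at C9-C7 and C2-C8. The C8-C9 double bond is drawn cis, with C7 and C2 on the same side of it. C2, C7, C8 and C9 each carry one hydrogen and no other group.

In the product the two ends of the chain are joined. One bond forms, C5-C4, so a ring closes, and no bond breaks. The product is drawn as a ring of six carbons with a ketone group and a nitro group on neighbouring ring atoms. In the same step, C7-C4 drops to a single bond, C8-C9 drops to a single bond, C5-C2 drops to a single bond, C2-C8 rises to a double bond and C9-C7 rises to a double bond. C5 keeps its oxygen and becomes the ketone carbon. C4 keeps its hydrogen and its nitro group and has four single bonds in the product. It is the one stereocentre of the drawn product. No hydrogen moves, and the nitro group keeps its formal charges, plus on nitrogen and minus on one oxygen. The whole change runs inside one molecule, so reactant and product are isomers.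

Energies are electronic, at B3LYP-D3(BJ)/def2-SVP; the barrier is counted from the minimum at the reactant end of the path; each number in a solvent rests on single points at the gas-phase geometries and is set against the gas phase; 0.5 kcal/mol or less counts as about the same. The calculation finds a barrier of 6.9 kcal/mol in the gas phase for this ring closure. The conductor-like model lowers the barrier by 0.5 kcal/mol in acetonitrile and lowers it by 0.3 kcal/mol in toluene: both count as about the same as in the gas phase. SMD lowers the barrier by 0.6 kcal/mol in acetonitrile and lowers it by 0.2 kcal/mol in toluene: the second counts as about the same as in the gas phase. The conductor-like model and SMD lie within 0.5 kcal/mol of each other in the barrier, for each solvent. The charges are IAO charges. The labelled atoms are the six chain carbons as drawn, C4, C7, C9, C8, C2 and C5, and at them C5-C4 forms, C7-C4 drops to a single bond, C8-C9 drops to a single bond, C5-C2 drops to a single bond, C2-C8 rises to a double bond and C9-C7 rises to a double bond. The labelled atoms bear about as much charge, whatever its sign, at the transition state as at the reactant end of the path. Of every 100 steps computed alike whose labelled atoms bear about as much charge, signs aside, at the transition state, acetonitrile in the conductor-like model lowers the barrier in 48, leaves it about the same in 35 and raises it in 17: this step is one of the 35 with about the same barrier; in SMD acetonitrile lowers this step's barrier.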